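The bonds at stake in this step, `[H]/[N:9]=[C:2](\O)[C:8](C)=[C:5](C)C>>C[C:8]1=[C:2](O)[NH:9][C:5]1(C)C`, are C5-N9, C5-C8, C2-C8 and N9-C2. Steps of two public data sets, computed anew, with the same pattern of forming, breaking and order-changing bonds between the same elements make up its class.

What is the starting molecule? `[H]/[N:9]=[C:2](\O)[C:8](C)=[C:5](C)C` is an open chain with no ring in it. Its backbone runs N9, C2, C8, C5: a double bond joins N9 to C2, a single bond joins C2 to C8, and a double bond joins C8 to C5.

What sits on these four atoms? N9 bears one hydrogen. C2 bears a hydroxyl group. C8 bears one methyl group, and C5 bears two. Neither C8 nor C5 bears a hydrogen. The three methyl groups and the hydroxyl group stand outside the reacting atoms, which are three carbons and one nitrogen. No atom carries a formal charge as drawn, and no second molecule takes part.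

What has to change between these atoms? C5-N9 forms, and the two ends of the chain are joined. C5-C8 drops to a single bond. C2-C8 rises to a double bond. N9-C2 drops to a single bond. No bond breaks in this step, and no hydrogen or group changes its atom.

What shape do the reacting atoms take on the path? At the saddle point, C5, C8, C2 and N9 form a ring of four atoms.

What is new in the product? In `C[C:8]1=[C:2](O)[NH:9][C:5]1(C)C` a ring of four atoms is new: N9 now bears its hydrogen between two ring carbons, and C5 is a saturated ring carbon bearing two methyl groups.

Barriers from the minimum at the reactant end of the path, in electronic energy, in the gas phase, on geometries optimised at B3LYP-D3(BJ)/def2-SVP.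

The barrier of this step: 45.7 kcal/mol at B3LYP/def2-SVP; 45.8 kcal/mol at B3LYP-D3(BJ)/def2-SVP; the move, +0.1 kcal/mol.

Of its class 261 steps are computed alike: for them that move has a median of -0.1 kcal/mol, and eight of ten lie between -0.7 kcal/mol and +0.4 kcal/mol: this step lies inside that span.

The class's median move, -0.1 kcal/mol, is small: what counts on a next step of this class computed alike is the allowance: the barrier at B3LYP/def2-SVP with the median added came within 0.6 kcal/mol of the barrier at B3LYP-D3(BJ)/def2-SVP in eight of ten or more of these steps.

This step's own sum, 45.6 kcal/mol, misses its barrier at B3LYP-D3(BJ)/def2-SVP by 0.2 kcal/mol: within the allowance; without the median added the miss is 0.1 kcal/mol; this step is one of the 261 steps counted.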